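`C/[CH:6]=[CH:3]/[CH-:4][N+:8](c1ccc(C#N)cc1)=[CH2:7]`

What does the group on N8 do to the ring closure `C/[CH:6]=[CH:3]/[CH-:4][N+:8](c1ccc(C#N)cc1)=[CH2:7]>>C[C@H:6]1[CH2:7][N:8](c2ccc(C#N)cc2)[CH:4]=[CH:3]1` when the 4-cyanophenyl group is exchanged for isobutyl, as in `CC(C)C[N+:8](=[CH2:7])[CH-:4]/[CH:3]=[CH:6]/C>>CC(C)C[N:8]1[CH2:7][C@H:6](C)[CH:3]=[CH:4]1`?

As drawn, C7-C6 forms and no bond breaks. C7 is joined to C6, so a ring closes through N8, C7, C6, C3 and C4. In the same step N8-C7 drops to a single bond, C3-C6 drops to a single bond, and C4-C3 rises to a double bond.

The two reactions differ in the group on N8 and in nothing else. That group sits on N8, and N8 is bonded directly to C7, one end of the new bond. It therefore stands next to a reacting carbon, on an atom of the bond N8-C7. Three questions are open. How high is the barrier in each member? How long is the forming bond at each transition state? Where does each step end?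

The setting, unless another is named: electronic energy, ωB97M-V/def2-TZVP//B3LYP-D3(BJ)/def2-SVP, the gas phase, with a barrier measured from the reactant at its lowest located minimum. For the pair, the calculation has this answer: going from the 4-cyanophenyl member to the isobutyl member raises the barrier in electronic energy above the reactant at its lowest located minimum at ωB97M-V/def2-TZVP//B3LYP-D3(BJ)/def2-SVP in the gas phase by 2.2 kcal/mol, from 7.2 kcal/mol to 9.4 kcal/mol. For comparison, the barrier in electronic energy above the reactant at its lowest located minimum at B3LYP-D3(BJ)/def2-SVP in the gas phase for the isobutyl member, 11.3 kcal/mol, is higher than that for the 4-cyanophenyl member, 8.4 kcal/mol.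

Now the transition states, and how far each has come along the path. Here, by bond order is meant the Wiberg bond order in the IAO basis, at B3LYP-D3(BJ)/def2-SVP. In the computed structures, the transition state is early in both members.

The next thing to ask about is the new bond, whose end C7 stands beside the exchanged group. How long is C7-C6 in each member? C7-C6 at the transition state of the isobutyl member, 2.46 Å, is shorter than that bond at the transition state of the 4-cyanophenyl member, 2.53 Å.

Then the end of the step, the ring in each member. The reaction energy in electronic energy between the reactant and the product, each at its lowest located minimum at ωB97M-V/def2-TZVP//B3LYP-D3(BJ)/def2-SVP in the gas phase for the isobutyl member, -43.9 kcal/mol, is higher than that for the 4-cyanophenyl member, -51.9 kcal/mol.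

Does the C7-C6 distance at the transition state go along with the barrier here?

In this pair the lower barrier in electronic energy above the reactant at its lowest located minimum at ωB97M-V/def2-TZVP//B3LYP-D3(BJ)/def2-SVP in the gas phase goes with the longer C7-C6 distance at the transition state.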